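The forecaster thought first of a fragmentation tied to a ring closure. The reactant is `CC(=O)CCC(C)(N)O`, with labels `C[C:7](C[CH2:6][C:2](C)(O)[NH2:5])=[O:4]`. The products are `[H]/N=C(\C)O` and `CC1(O)CC1`.

What changes between the drawn structures? C2-C6 breaks and N5-H5 breaks. C6-C7 forms, which closes a three-membered ring in the second product, and O4-H5 forms. C2-N5 rises to a double bond, and C7-O4 drops to a single bond. At the saddle point the reacting atoms form a ring of six atoms.

How high should the barrier be? The forecaster reasoned that a carbon-carbon single bond would have to break with little help. It reasoned that C6 would take on carbanion-like character between C2 and C7. It thought that the hydrogen transfer would have to span a ring that must also allow the small ring to close. On the other side, the forecaster argued that the amino and hydroxyl groups on C2 should steady a developing positive character there. It reasoned that a hydrogen arriving on O4 should make C7 readier to accept C6. The forecaster concluded that the barrier should stay under that of a plain homolysis.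

What should the transition state look like? The forecaster judged the step to be energetically costly, and it inferred that the transition state should resemble the products. C2-C6 was expected to be heavily stretched. The forecaster assumed that the hydrogen transfer would be further on than the change among the heavy atoms, since it thought the carbonyl carbon would need that hydrogen on O4 to accept C6. H5 was therefore expected to sit mostly on O4.

The RGD1 data set gives the saddle point and the energies: electronic energies at B3LYP-D3/TZVP in the gas phase, each side as the set optimised it, each molecule on its own. Ours, on the set's geometries, are the bond orders (Wiberg, IAO basis) and the IAO charges, at B3LYP-D3(BJ)/def2-SVP. The set assigned the saddle point to this reaction with a trained classifier, and it reports no path followed from it at a DFT level.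

How long is the breaking carbon-carbon bond? The optimised saddle point has C2-C6 measuring 2.76 Å at the transition state. On that distance: the forecast of 2.30 Å for C2-C6 is 0.46 Å shorter than the calculated value.

Where does H5 sit? The same geometry shows N5-H5 measuring 1.28 Å and O4-H5 measuring 1.22 Å. The forecast of 1.60 Å for N5-H5 is 0.32 Å longer than the calculated value.

What of the new carbon-carbon contact? The computed structure has C6-C7 measuring 2.26 Å, with a bond order of 0.32 for C6-C7.

How far has each bond come? In shares of bond-order change, C2-C6 has made 84% of its change in bond order, and C6-C7 has made 32% of its change in bond order. For the two bonds to hydrogen, N5-H5 has made 48% of its change in bond order, and O4-H5 has made 47% of its change in bond order. N5-H5 and O4-H5 are about equally far along at the transition state. Between the hydrogen transfer and the breaking carbon-carbon bond, at the transition state, C2-C6 is further along than N5-H5. The guess that the hydrogen transfer would lead the change among the heavy atoms does not hold for C2-C6, though it does for C6-C7. Over all four, the four forming and breaking bonds have made 53% of their change in bond order on average at the transition state, and the analysis assigns a synchronicity of 0.80 at the transition state. As to the look of the saddle point, the blind forecast that the transition state would be late does not hold: the transition state is central.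

What do the energies come to? The calculation gives a reaction energy of 32.1 kcal/mol. For the way back there is a reverse barrier above the separate products that comes to 41.9 kcal/mol. The forward climb comes out as a 74.0 kcal/mol barrier above the reactant. Against this number, the blind forecast of 70.0 kcal/mol for the barrier lies 4.0 kcal/mol under the calculated value.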